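The bonds that have to change in the step `C[C@@H]1[N:4](C)[C@@H:9]1C#N>>C[C@@H]1[NH+:4](C)[C-:9]1C#N` are N4-H9, which forms, and C9-H9, which breaks. The steps of one class all share one pattern of changing bonds between the same elements; in this step a hydrogen-nitrogen bond forms and a carbon-hydrogen bond breaks; the members are steps that start from one molecule, taken from two public data sets and computed anew. The class takes in which changing bonds share an atom and leaves out all else in a structure; in size the members go up to 9 non-hydrogen atoms. The reactant `C[C@H]1[C@@H:9](C#N)[N:4]1C` is an aziridine, a three-membered ring built from the nitrogen N4 and two carbons. N4 carries a methyl group and no hydrogen. C9, one of its two ring neighbours, carries the cyano group and the hydrogen H9, and it is drawn with a defined configuration. The remaining ring carbon, bonded to both N4 and C9, carries a methyl group and one hydrogen of its own. The atom that gives up H9 and the atom that receives it are direct neighbours in the ring, linked by a single bond. H9 is the only hydrogen on C9. No second molecule appears in the drawing: H9 passes from C9 to N4 within the reactant itself. In the product `C[C@H]1[C-:9](C#N)[NH+:4]1C`, N4 now bears the former H9 and a formal positive charge, while C9 bears no hydrogen, no drawn configuration and a formal negative charge. Electronic energies in the gas phase, barriers from the minimum at the reactant end of the path; both levels on geometries from B3LYP-D3(BJ)/def2-SVP. This step's barrier is 74.5 kcal/mol at B3LYP/def2-SVP and 74.0 kcal/mol at B3LYP-D3(BJ)/def2-SVP: it moves by -0.5 kcal/mol. Among the 223 steps of its class computed alike the median move is -0.2 kcal/mol; between -0.6 kcal/mol and +0.2 kcal/mol lie eight of ten: this step lies inside that span. In the median the class hardly moves, by -0.2 kcal/mol: what matters is the allowance; take the barrier at B3LYP/def2-SVP of a next step computed alike and add the median of its class; the barrier at B3LYP-D3(BJ)/def2-SVP should lie within 0.4 kcal/mol of that: of the steps counted, eight of ten or more bear that out. If nothing is added, this step's barrier at B3LYP/def2-SVP is 0.5 kcal/mol off the one at B3LYP-D3(BJ)/def2-SVP; the sum with the median, 74.3 kcal/mol, is 0.3 kcal/mol off, within the allowance. This step is itself among the 223 steps counted.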